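Look at what sits around the reacting atoms in `C[C:6](=O)[O:3]/[CH:9]=[CH:5]\[C:1](c1cccc(F)c1)=[O:2]>>C[C:6](=O)[O:2]/[C:1](c1cccc(F)c1)=[CH:5]\[CH:9]=[O:3]`. On the left, the acetyl carbon C6 carries a methyl group and a carbonyl oxygen of its own, and its third partner is O3. O3 is an enol oxygen: it is bonded to C9, which carries one hydrogen and is joined by a double bond to C5. C5 also carries one hydrogen, and its other neighbour is C1, a ketone carbon with O2 as its carbonyl oxygen. C1 bears a phenyl ring with a fluorine at the meta position. The drawing puts O3 and C1 on the same side of the C5-C9 double bond.

In the reaction the acetyl group passes from one oxygen to the other: O3-C6 breaks and O2-C6 forms. Along the chain the double bonds change places: C1-C5 rises to a double bond and C5-C9 drops to a single bond, while O2-C1 drops to a single bond and C9-O3 rises to a double bond. New in the product are an enol acetate at C1, which now bears the ester oxygen O2, and an aldehyde at C9, with O3 as its carbonyl oxygen.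

35 reactions that we have computed ourselves make up a card (the numbers of one class's reactions, counted together) of this reaction's class: each is, as drawn, a 1,5-shift of an acyl group between the two oxygens of an enol ester of a 1,3-dicarbonyl compound; without exception they start from an enol formate, acetate or other ester formed at the acetyl group of a 1,3-diketone, or an enol acetate formed at the formyl group of a 3-oxoaldehyde; in all they have 14 to 23 non-hydrogen atoms. The level is ωB97M-V/def2-TZVP//B3LYP-D3(BJ)/def2-SVP in the gas phase, the energies are electronic, and a barrier counts from the minimum at the reactant end of the path. 14.5 kcal/mol is the card's median barrier, and 12.4 kcal/mol to 16.6 kcal/mol holds eight of ten of its barriers. How far the median of the others carries as an estimate, the members show: left out in turn and given it, they are missed by 1.1 kcal/mol on the mean; for 77% of them it lies within two kcal/mol. Without this reaction in the count the card's median, its estimate, is 14.5 kcal/mol. This reaction's own calculation finds a barrier of 14.4 kcal/mol. This barrier lies inside the span in which eight of ten of the card's barriers lie. 0.1 kcal/mol too high: so the estimate came out, a miss smaller than the card's mean error of 1.1 kcal/mol. At the saddle point, the card has O2-C6 between 1.67 Å and 1.78 Å in eight of ten reactions and estimates 1.75 Å; calculated: 1.76 Å; the card has O3-C6 between 1.68 Å and 1.80 Å in eight of ten reactions and estimates 1.76 Å; calculated: 1.77 Å.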